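`CO[C:5]1=[N:4][C@H:9](c2ccc(F)cc2)[CH2:1]1`

The bonds to settle are C1-C9, C1-C5, N4-C9 and C5-N4, and all four lie in the ring of this step: `CO[C:5]1=[N:4][C@H:9](c2ccc(F)cc2)[CH2:1]1>>CO[C:5](/[N:4]=[CH:9]/c1ccc(F)cc1)=[CH2:1]`. The step drawn here, read from left to right, is a four-electron ring opening of a 1-azetine.

The starting molecule has a ring of four atoms, joined C1 to C5, C5 to N4, N4 to C9 and C9 back to C1. C1 is a methylene carbon, with two hydrogens and no other substituent. C5 carries a methoxy group through its oxygen and has its double bond to N4. N4 bears neither hydrogen nor substituent, and its only neighbours are C5 and C9. C9 is the one stereocentre, drawn as a single enantiomer: it holds one hydrogen and a para-fluorophenyl group besides its ring bonds to N4 and C1. The fluorine and the methoxy oxygen both stand outside the four reacting atoms. The two molecules are isomers: nothing enters and nothing leaves.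

Reading from left to right, C1-C9 breaks, so the ring opens. C1-C5 rises to a double bond. N4-C9 rises to a double bond. C5-N4 drops to a single bond. No hydrogen changes place, and none of the four reacting atoms gains a new neighbour. The product is an open chain in which N4 links two double bonds: C1 is now a terminal methylene on the methoxy-bearing C5, and C9, with its hydrogen and its para-fluorophenyl group, is no longer a stereocentre.

Counted from the reactant at its lowest located minimum; in this class one molecule passes through the saddle point; all at B3LYP-D3(BJ)/def2-SVP in the gas phase, the geometries and harmonic frequencies too. The energy that vibrations keep at absolute zero, the zero-point energy, differs between starting point and saddle point: that difference is added. The barrier goes from 28.2 kcal/mol in electronic energy to 26.4 kcal/mol with zero-point energy: by -1.8 kcal/mol. 329 reactions counted for the class: a median correction of -1.8 kcal/mol, four in five between -2.1 kcal/mol and -1.5 kcal/mol. Among these reactions a correction of -1.8 kcal/mol brought the electronic barrier to the one with zero-point energy, within a margin of 0.3 kcal/mol, in at least four cases in five. For this reaction the median correction gives 26.4 kcal/mol, the computed barrier 26.4 kcal/mol: a gap of 0.0 kcal/mol, inside the margin.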